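What could the forecaster see, and what was hidden? It saw the drawn reactant `C[N+:9](C(N)O)([O-:3])[CH2:2]O`, the drawn product `C[N:9](C(N)O)[O:3][CH2:2]O`, the list of bonds that change, and the method to be used. It saw no length, no bond order and no energy.

What do the drawings alone say? In the reactant N9 carries a formal positive charge and O3 a formal negative one, and both O3 and C2 are bonded to N9. C2 also bears a hydroxyl group. Between reactant and product C2-N9 breaks and C2-O3 forms, while N9 and O3 are bonded to each other on both sides. The three reacting atoms therefore make a ring of three at the saddle point.

How did the forecaster get from there to a barrier? The forecaster reasoned that a saturated carbon shifting inside a three-centre ring should be costly, because it would have to flatten toward five neighbours with poor overlap. It expected the hydroxyl oxygen on the migrating carbon to ease this by donating a lone pair as the bond to nitrogen stretched. The forecaster reasoned that these two effects should leave a barrier lowered by the substituent. On geometry, the forecaster argued that the three-centre arrangement should keep both partial bonds long and alike, with the forming one expected to be slightly the shorter. The forecaster concluded that the transition state would be central.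

What has to be known first is the geometry. The calculation gives lengths of 1.98 Å for C2-O3 and 2.00 Å for C2-N9 at the transition state. Distances alone leave open how much bonding remains, and a definition is needed here: the charges are IAO charges and the bond orders are of Wiberg's kind, in the IAO basis, at B3LYP-D3(BJ)/def2-SVP on the data set's geometries. With that, the calculation gives a C2-O3 bond order of 0.32 at the transition state and a C2-N9 bond order of 0.35. On how far each has come: C2-O3 has made 29% of its change in bond order, and C2-N9 has made 60% of its change in bond order. Where does the charge sit? The calculation puts -0.63 e on O3, 0.17 e on C2 and -0.05 e on N9.

Now the energies, and first their convention: what follows is electronic energy at B3LYP-D3/TZVP in the gas phase wherever nothing else is named, with each barrier counted from the reactant as the data set optimised it on its own. The energies are the RGD1 data set's own, at B3LYP-D3/TZVP; the set assigned the saddle point to this reaction with a trained classifier and reports no path followed from it at a DFT level; bond orders and charges are ours, at B3LYP-D3(BJ)/def2-SVP on the data set's geometries. How high is the climb? The calculation gives a barrier of 56.2 kcal/mol in electronic energy at B3LYP-D3/TZVP in the gas phase (above the reactant as the data set optimised it on its own). How do the two sides compare? The calculation gives a reaction energy of -12.1 kcal/mol in electronic energy at B3LYP-D3/TZVP in the gas phase (between the molecules of the two sides, each as the data set optimised it on its own). For the way back it gives a reverse barrier of 68.2 kcal/mol in electronic energy at B3LYP-D3/TZVP in the gas phase (above the product as the data set optimised it on its own).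

That leaves the guesses, one at a time. On the forming bond: the blind forecast of 1.95 Å for C2-O3 at the transition state came out 0.03 Å too short, which counts as a hit. On the breaking bond: the forecast of 2.05 Å for C2-N9 came out 0.05 Å too long, which counts as a hit. On the position of the saddle point: the blind forecast that the transition state would be central holds: this is a central transition state. On the height: the blind forecast of 40.0 kcal/mol for the barrier in electronic energy at B3LYP-D3/TZVP in the gas phase (above the reactant as the data set optimised it on its own) came out 16.2 kcal/mol too low.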